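Student: If I quote a barrier for this cycloaddition, how far does the number depend on the level named beside it?

Start with the two molecules as drawn. In `CC(=O)[N-:9][N+:5](C)=[CH2:2]` the methylene carbon C2 is doubly bonded to N5, which carries a methyl group and a positive formal charge. Next to N5 stands N9, with a negative formal charge and an acetyl group. In `COC(=O)O[CH:6]=[CH2:8]` the terminal methylene C8 is doubly bonded to C6, and C6 bears the oxygen of a methyl carbonate group. The product `COC(=O)O[C@H:6]1[CH2:2][N:5](C)[N:9](C(C)=O)[CH2:8]1` is a five-membered ring. To close it, C2-C6 forms and N9-C8 forms in the same step, while C2-N5 drops to a single bond and C6-C8 drops to a single bond. The carbonate thus ends up on the ring carbon next to C2, and the acetyl group stays on N9. The saddle point located for this step has the exo shape.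

The saddle point and the minima on both sides were optimised at B3LYP-D3(BJ)/def2-SVP; every other level is a single point on those geometries. One convention comes ahead of the energies: barriers are counted from the separated molecules; unless something else is named they are given in electronic energy, in the gas phase, at B3LYP-D3(BJ)/def2-SVP.

What does leaving the geometry's own level do to the barrier? Take the levels by name. With the second basis set, going from B3LYP-D3(BJ)/def2-SVP to B3LYP-D3(BJ)/6-31G(d)//B3LYP-D3(BJ)/def2-SVP, in electronic energy in the gas phase, moves the barrier, counted from the separated molecules, by 0.1 kcal/mol, which counts as about the same. Next, going from B3LYP-D3(BJ)/def2-SVP to B3LYP/6-31G(d)//B3LYP-D3(BJ)/def2-SVP, in electronic energy in the gas phase, raises the barrier, counted from the separated molecules, by 8.6 kcal/mol. Turning to the third name, going from B3LYP-D3(BJ)/def2-SVP to PBE0-D3(BJ)/def2-SVP//B3LYP-D3(BJ)/def2-SVP, in electronic energy in the gas phase, moves the barrier, counted from the separated molecules, by 0.9 kcal/mol, which counts as about the same. Then going from B3LYP-D3(BJ)/def2-SVP to ωB97X-D/def2-SVP//B3LYP-D3(BJ)/def2-SVP, in electronic energy in the gas phase, raises the barrier, counted from the separated molecules, by 2.9 kcal/mol. Finally, going from B3LYP-D3(BJ)/def2-SVP to M06-2X/def2-TZVP//B3LYP-D3(BJ)/def2-SVP, in electronic energy in the gas phase, raises the barrier, counted from the separated molecules, by 6.0 kcal/mol.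

How high, then, is the barrier under each name? The starting value is a barrier of 7.2 kcal/mol in electronic energy above the separated molecules at B3LYP-D3(BJ)/def2-SVP in the gas phase. The single point that comes next yields a barrier of 7.2 kcal/mol in electronic energy above the separated molecules at B3LYP-D3(BJ)/6-31G(d)//B3LYP-D3(BJ)/def2-SVP in the gas phase. After it stands a barrier of 15.8 kcal/mol in electronic energy above the separated molecules at B3LYP/6-31G(d)//B3LYP-D3(BJ)/def2-SVP in the gas phase. The fourth entry is a barrier of 6.3 kcal/mol in electronic energy above the separated molecules at PBE0-D3(BJ)/def2-SVP//B3LYP-D3(BJ)/def2-SVP in the gas phase. The calculation then has a barrier of 10.0 kcal/mol in electronic energy above the separated molecules at ωB97X-D/def2-SVP//B3LYP-D3(BJ)/def2-SVP in the gas phase. The series closes with a barrier of 13.1 kcal/mol in electronic energy above the separated molecules at M06-2X/def2-TZVP//B3LYP-D3(BJ)/def2-SVP in the gas phase.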